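`C/[N:8]=[N+:3](\C)[N-:1]C(=O)C(F)(F)F.Cl[C:2]#[CH:9]>>C[N:8]1[N:3](C)[N:1](C(=O)C(F)(F)F)[CH:9]=[C:2]1Cl`

`C/[N:8]=[N+:3](\C)[N-:1]c1cc(F)cc(F)c1.Cl[C:2]#[CH:9]>>C[N:8]1[N:3](C)[N:1](c2cc(F)cc(F)c2)[CH:9]=[C:2]1Cl`

One class holds both reactions shown: taken from left to right as drawn, either one is a 1,3-dipolar cycloaddition of an azimine to an alkyne.

Both reactions start from the same alkyne, with chlorine on C2 and hydrogen on C9, and from the same chain of three nitrogens, N8, N3 and N1, with a methyl group on N8 and another on N3. In that chain N8-N3 is drawn as a double bond, N3 carries a positive formal charge and N1 a negative one. Each left-hand side, in the trifluoroacetyl member and in the 3,5-difluorophenyl member, is these two molecules. Each right-hand side is one molecule, a five-membered ring of three nitrogens and two carbons, drawn with no formal charges.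

Two new bonds close that ring, the same two in both members: N8-C2 forms and N1-C9 forms. N8-N3 drops to a single bond. C2-C9, a triple bond on the left, is a double bond on the right. Every pair of atoms bonded on the left is still bonded on the right.

The one group that is changed is the group on N1. The trifluoroacetyl member has a trifluoroacetyl group there, bonded through its carbonyl carbon. The 3,5-difluorophenyl member has a 3,5-difluorophenyl group, bonded through a ring carbon. On both sides of both reactions the group stands directly on N1, an atom whose bonds change, and the fluorines of each group are further off.

A reaction energy is, for both members, the difference between the separate, relaxed molecules of the two sides, left-hand side subtracted from right-hand side; a difference of 1.0 kcal/mol or less is too close to call; above that, the lower reaction energy is the more negative or less positive one; only the kind of energy changes; level and medium stay B3LYP-D3(BJ)/def2-SVP and the gas phase; reactants and products keep the structures optimised at B3LYP-D3(BJ)/def2-SVP, where their harmonic frequencies are computed as well; the zero-point-corrected energy of a molecule is its electronic energy together with what its harmonic vibrations hold at absolute zero.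

The trifluoroacetyl member's reaction energy in electronic energy amounts to -69.6 kcal/mol, the 3,5-difluorophenyl member's to -61.6 kcal/mol, so that the trifluoroacetyl member lies 8.0 kcal/mol lower.

In the zero-point-corrected energy the reaction energy of the trifluoroacetyl member is -65.6 kcal/mol and that of the 3,5-difluorophenyl member -57.9 kcal/mol: a difference of 7.7 kcal/mol, and the trifluoroacetyl member lies lower.

The 3,5-difluorophenyl member's reaction energy less the trifluoroacetyl member's equals the energy of an exchange on paper, in which the 3,5-difluorophenyl member's reaction runs forwards and the trifluoroacetyl member's backwards.

The shifts from electronic energy to the zero-point-corrected energy are +4.0 kcal/mol (the trifluoroacetyl member) and +3.7 kcal/mol (the 3,5-difluorophenyl member): the difference goes from +8.0 kcal/mol to +7.7 kcal/mol, a change of 0.3 kcal/mol.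

From 390 reactions of this class 590 pairs were formed and counted: a pair's difference changes by a median of 0.2 kcal/mol, against 4.0 kcal/mol for a reaction energy alone, both as sizes; in eight pairs out of ten the change is 0.4 kcal/mol or less; ranking is possible in electronic energy for 463 pairs: in the zero-point-corrected energy the ranking comes out the same in 447, opposite in none, too close to call in 16; this pair was itself counted for the class.

Looking ahead to the next pair of this class, the difference in the zero-point-corrected energy can be put equal to the one in electronic energy, a rule that is off by 0.4 kcal/mol or less eight times out of ten; the ranking is kept in 447 of 463 ranked pairs; single reaction energies are shifted at least twice as much, 4.0 kcal/mol against 0.2 kcal/mol in the median; what is measured is the change of the kind of energy, not the error of the harmonic treatment.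

This pair's own difference changes by 0.3 kcal/mol between the two settings, within the rule's 0.4 kcal/mol; the trifluoroacetyl member stays the lower member, in electronic energy and in the zero-point-corrected energy.

How often such an estimate holds was counted on some computed cases of the class; for further cases it may hold less often.

With the geometries unchanged, a better level, ωB97M-V/def2-TZVP, gives electronic reaction energies of -66.9 kcal/mol for the trifluoroacetyl member and -63.0 kcal/mol for the 3,5-difluorophenyl member.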